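`COC(=O)[N-:9]/[N+:8](C)=[N:7]/C.CS[C:5]#[C:2]C>>COC(=O)[N:9]1[N:8](C)[N:7](C)[C:2](C)=[C:5]1SC`

`CC(=O)[N-:9]/[N+:8](C)=[N:7]/C.CS[C:5]#[C:2]C>>CS[C:5]1=[C:2](C)[N:7](C)[N:8](C)[N:9]1C(C)=O`

Each of the two reactions drawn here, read from left to right, is a 1,3-dipolar cycloaddition of an azimine to an alkyne.

What stays the same in both: the alkyne, and the three-nitrogen chain of the azimine. The alkyne carries a methylthio group on C5 and a methyl group on C2. The azimine chain runs N7, N8, N9, with a methyl group on N7 and another on N8; as drawn, N7 and N8 share a double bond, N8 has the formal positive charge and N9 the formal negative charge. In both members two bonds form: N7-C2 and N9-C5. Neither member has a bond drawn as breaking. N7-N8 drops to a single bond, and the C2-C5 triple bond of the alkyne is a double bond in the product. What changes is the group on N9, an atom that gains a bond: the methoxycarbonyl member has a methoxycarbonyl group there, the acetyl member an acetyl group. In each, a carbonyl carbon is bonded directly to N9, and that carbon bears a methoxy oxygen in the methoxycarbonyl member and a methyl group in the acetyl member. Each product is a neutral five-membered ring of N9, N8, N7, C2 and C5, with the methylthio group on C5, methyl groups on C2, N7 and N8, and the varied group still on N9.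

Each structure is the one optimised at B3LYP-D3(BJ)/def2-SVP, whatever the level of its energy; a gap is called only where it is larger than 1.0 kcal/mol; the numbers compared are electronic energies in the gas phase; either member's barrier starts from the separated molecules. The barriers at M06-2X/def2-TZVP are 13.5 kcal/mol for the methoxycarbonyl member and 17.4 kcal/mol for the acetyl member; the methoxycarbonyl member's is the lower by 3.9 kcal/mol. The methoxycarbonyl member comes to a barrier of 12.8 kcal/mol at ωB97M-V/def2-TZVP, the acetyl member to one of 16.5 kcal/mol; between the two lies a gap of 3.7 kcal/mol, the methoxycarbonyl member being the lower. The barriers move by -0.7 kcal/mol for the methoxycarbonyl member and by -0.9 kcal/mol for the acetyl member between M06-2X/def2-TZVP and ωB97M-V/def2-TZVP; the gap between the two, counted as the acetyl member's barrier less the methoxycarbonyl member's, changes from +3.9 kcal/mol to +3.7 kcal/mol, by 0.2 kcal/mol. Across 570 counted pairs of 377 reactions in this class, 1.0 kcal/mol is the median size of a barrier's move and 0.4 kcal/mol that of a gap's; eight of ten gaps move by 0.8 kcal/mol or less; among the 402 pairs with a called gap at M06-2X/def2-TZVP the order is the same at ωB97M-V/def2-TZVP for 358, the other way round for none and too close to call for 44; this pair is among those counted. With a further pair of the class in view, the gap at M06-2X/def2-TZVP carries over to ωB97M-V/def2-TZVP as it is, within 0.8 kcal/mol in eight cases of ten; a barrier by itself moves by 1.0 kcal/mol in the median, at least twice as far as a gap (0.4 kcal/mol); what is counted is how the change of level carries through a pair, not the error of either level. This pair's gap moves by 0.2 kcal/mol, within the 0.8 kcal/mol that eight of ten keep; the order of the two holds, with the methoxycarbonyl member the lower at M06-2X/def2-TZVP as at ωB97M-V/def2-TZVP.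

How often such an estimate holds was counted on some computed cases of the class; for further cases it may hold less often.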